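The forecaster thought of the boron and the five-membered ring from the moment the structures came into view. These are the structures: `CC[B:3](CC)[C@H:2]1[CH:1]=[CH:9][CH:6]=[C:4]1C(F)(F)F>>CC[B:3](CC)[C@@H:1]1[CH:2]=[C:4](C(F)(F)F)[CH:6]=[CH:9]1`. The diethylboryl group stands on C2, the saturated ring carbon, and C2 is joined to C4, which bears the trifluoromethyl group. In the product the boron stands on C1, and C2 has become an alkene carbon beside C4. The drawn change is that B3-C2 breaks and B3-C1 forms. The step drawn here, read from left to right, is a [1,5]-sigmatropic shift of a boryl group around a cyclopentadiene ring.

The forecaster pictured a bridged transition state with the boron sitting over C1 and C2. It reasoned that the empty p orbital on boron would accept electron density from the ring fragment as the old sigma bond loosened. The forecaster expected a low barrier because that vacant orbital should suit the ring pi system well. The forecaster argued that the trifluoromethyl group on C4 would drain pi density from the ring and weaken that donation slightly; it reasoned that the barrier should sit somewhat above the unsubstituted case. The forecaster reasoned that the shift would carry the boron away from the trifluoromethyl group, and it judged the transition state central. Both boron-carbon distances were expected to stretch beyond a normal single bond and still be strongly bonding. The forecaster expected the bond to C2 to be marginally shorter than the bond to C1 because the saddle point should come a little before the symmetric midpoint.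

The calculation opens the geometry with B3-C2 measuring 1.62 Å at the reactant end of the path, and the other end of the path has B3-C1 measuring 1.62 Å at the product end of the path. The optimised saddle point has B3-C2 measuring 1.82 Å at the transition state, and the forecast of 1.86 Å for B3-C2 is 0.04 Å longer than the calculated value and counts as a hit. For the new bond, the same structure has B3-C1 measuring 1.80 Å; the forecast of 1.97 Å for B3-C1 is 0.17 Å longer than the calculated value. B3-C1 at the transition state, 1.80 Å, and B3-C2, 1.82 Å, are about the same.

For the bonding itself, the charges are IAO charges and the bond orders are of Wiberg's kind, in the IAO basis, at B3LYP-D3(BJ)/def2-SVP. The boron at the saddle point carries B3-C1 with a bond order of 0.52 at the transition state and B3-C2 with a bond order of 0.49. Within the ring the computed structure has C2-C4 with a bond order of 1.28 and C9-C6 with a bond order of 1.45. The remaining ring bonds appear as C1-C9 with a bond order of 1.29 and C6-C4 with a bond order of 1.41. Measured against the two ends of the path, B3-C1 has covered 58% of the way to its product bond order, and B3-C2 has covered 50% of the way to its product bond order. The two forming and breaking bonds have made 54% of their change in bond order on average. The blind forecast that the transition state would be central holds: the transition state is central.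

Energies come next. The level is PBE0-D3(BJ)/def2-TZVP//B3LYP-D3(BJ)/def2-SVP in the gas phase, the energies are given in electronic energy and a barrier is counted from the minimum at the reactant end of the path, unless something else is named. Between the two ends the calculation has a reaction energy of 0.2 kcal/mol between the minima at the two ends of the path, in electronic energy at PBE0-D3(BJ)/def2-TZVP//B3LYP-D3(BJ)/def2-SVP in the gas phase. One set of structures, the saddle point and the minima on both sides as optimised at B3LYP-D3(BJ)/def2-SVP, gives a barrier in electronic energy above the minimum at the reactant end of the path in the gas phase of 6.9 kcal/mol at B3LYP-D3(BJ)/def2-SVP, 5.2 kcal/mol at M06-2X/6-311+G(d,p), 5.7 kcal/mol at ωB97M-V/def2-TZVP, 6.7 kcal/mol at ωB97X-D/6-311+G(d,p) and 3.5 kcal/mol at PBE0-D3(BJ)/def2-TZVP. The blind forecast of 12.5 kcal/mol for the barrier in electronic energy above the minimum at the reactant end of the path at PBE0-D3(BJ)/def2-TZVP//B3LYP-D3(BJ)/def2-SVP in the gas phase lies 9.0 kcal/mol over the calculated value.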